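`C[C:10]1=[CH:1][CH2:2][S:8](=O)(=O)[CH2:4][CH:9]=[CH:7]1>>C/[C:10]([CH:1]=[CH2:2])=[CH:7]/[CH:9]=[CH2:4].O=[S:8]=O`

`N#Cc1cccc([C:10]2=[CH:1][CH2:2][S:8](=O)(=O)[CH2:4][CH:9]=[CH:7]2)c1>>N#Cc1cccc(/[C:10]([CH:1]=[CH2:2])=[CH:7]/[CH:9]=[CH2:4])c1.O=[S:8]=O`

As drawn, from left to right, either reaction is a cheletropic loss of sulfur dioxide from a 2,7-dihydrothiepine 1,1-dioxide to a hexa-1,3,5-triene whose middle double bond is cis along the chain.

The single change between the two structures is the group on C10. The methyl member carries a methyl group there; the 3-cyanophenyl member carries a benzene ring, joined to C10 through one ring carbon, with a cyano group in the meta position to that link. Everything else in the starting molecules is alike. Each has a seven-membered ring of six carbons and one sulfur, and the sulfur bears two oxygens. Going round the ring from the sulfur S8, one meets the methylene carbon C2, then C1, C10, C7, C9 and the methylene carbon C4, which closes back onto S8. The ring double bonds are C1-C10 and C7-C9.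

Two bonds break in both reactions: C2-S8 and C4-S8. No two atoms that start apart end up bonded. The carbon chain left behind rearranges its double bonds: C2-C1, C10-C7 and C9-C4 each rise to a double bond, while C1-C10 and C7-C9 each drop to a single bond.

C10 is two bonds from C2 and three bonds from C4, so the changed group stands off the two breaking bonds, on a carbon inside the shifting chain. The bond from C10 to the group stays single.

The products are an open chain of six carbons with three double bonds, running from C2 to C4 and still carrying the group on C10, and sulfur dioxide, which is S8 with its two oxygens.

A gap is called only where it is larger than 1.0 kcal/mol; the two barriers have one kind of zero: the reactant at its lowest located minimum; the barriers are told in electronic energy, all of them at B3LYP-D3(BJ)/def2-SVP; each structure is the one optimised in the gas phase, and the solvent model is laid on it by a single point.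

In the gas phase the calculation gives 21.3 kcal/mol for the methyl member and 20.2 kcal/mol for the 3-cyanophenyl member: the 3-cyanophenyl member has the lower one, by 1.1 kcal/mol.

In a conductor-like polarizable continuum model of toluene the barrier is 21.9 kcal/mol for the methyl member and 21.0 kcal/mol for the 3-cyanophenyl member: the two lie 0.9 kcal/mol apart, too close to call.

The methyl member's barrier moves by +0.6 kcal/mol from the gas phase to the conductor-like model of toluene, the 3-cyanophenyl member's by +0.8 kcal/mol; taken as the 3-cyanophenyl member's barrier less the methyl member's, the gap is -1.1 kcal/mol in the gas phase and -0.9 kcal/mol in the conductor-like model of toluene, a move of 0.2 kcal/mol.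

Across 128 counted pairs of 92 reactions in this class, a barrier's move has a median size of 0.7 kcal/mol, a gap's move one of 0.1 kcal/mol, and eight of ten gaps move by no more than 0.3 kcal/mol; among the 67 pairs with a called gap in the gas phase the order is the same in the conductor-like model of toluene for 61, the other way round for none and too close to call for 6; this pair is one of those counted.

When a further pair of the class is taken up, what the gap is in the gas phase serves as the estimate in the conductor-like model of toluene, and 0.3 kcal/mol is what eight of ten keep within; against a gap's 0.1 kcal/mol, a barrier's own median move is 0.7 kcal/mol: twice as much or more; the 0.3 kcal/mol comes from the spread of the gaps' moves and holds nothing of the error of the continuum model.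

This pair's own move of the gap, 0.2 kcal/mol, lies within the 0.3 kcal/mol of eight in ten; the 3-cyanophenyl member has the lower barrier in the gas phase; in the conductor-like model of toluene the two are too close to call.

How often such an estimate holds was counted on some computed cases of the class; for further cases it may hold less often.

With the geometries unchanged, a better level, ωB97M-V/def2-TZVP, gives gas-phase barriers of 38.4 kcal/mol for the methyl member and 37.3 kcal/mol for the 3-cyanophenyl member.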